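Start with the bonds that have to be made and broken, and keep the atom labels in view: `Clc1ccc([C:5](/[CH:9]=[CH:8]\[CH:6]=[CH2:1])=[O:3])cc1>>Clc1ccc([C:5]2=[CH:9][CH:8]=[CH:6][CH2:1][O:3]2)cc1`. As drawn, from left to right, this step is a 6 pi electrocyclic ring closure. Which bond has to be made? C1-O3, between the terminal carbon of the chain and the carbonyl oxygen. Which bond has to be broken? None outright: every other change is a change of bond order. Take the three double bonds of the open chain: C1-C6 drops to a single bond, C8-C9 drops to a single bond, C5-O3 drops to a single bond. Now take the two single bonds that link them: C6-C8 rises to a double bond, C9-C5 rises to a double bond.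

What is the reactant, then? It is a ketone. Its carbonyl carbon, C5, carries a chlorophenyl ring on one side and a chain of four carbons with two double bonds on the other. The C8-C9 double bond is drawn cis, with C5 and C6 on the same side of it. What sits at the reacting atoms? C1 is a methylene end with its two hydrogens. C6, C8 and C9 carry one hydrogen each and no substituent. C5 bears the aryl ring, whose chlorine stands para to C5. O3 carries nothing beyond its bond to C5.

What is new in the product? You now have a six-membered ring of five carbons and one oxygen, closed by C1-O3. The methylene C1 now bears O3, and O3 now links C1 to C5, the ring carbon that bears the chlorophenyl ring.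

Gas phase, electronic energies, barriers from the reactant at its lowest located minimum; the geometries come from B3LYP-D3(BJ)/def2-SVP. This step's barrier is 21.5 kcal/mol at B3LYP-D3(BJ)/def2-SVP and 22.4 kcal/mol at ωB97M-V/def2-TZVP: it moves by +0.9 kcal/mol. In its class, 171 steps computed alike, the same change comes to +1.8 kcal/mol in the median and to between +1.0 kcal/mol and +3.1 kcal/mol in eight of ten: this step lies under the lower end of that span. Add the class's median to a barrier at B3LYP-D3(BJ)/def2-SVP: in eight of ten or more of these steps the sum lay within 1.3 kcal/mol of the barrier at ωB97M-V/def2-TZVP; on a next step of the class allow for as much. For this step too the sum came within the allowance: 23.3 kcal/mol, 0.9 kcal/mol from its barrier at ωB97M-V/def2-TZVP.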